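I begin with the ring as drawn: `CC(C)[C:6]1=[C:4](C)[CH2:5][S@:8](=O)[O:3][CH2:2]1`. I count six ring atoms: C2, O3, S8, C5, C4 and C6. C6 carries an isopropyl group. C4 carries a methyl group. The ring double bond runs between those two carbons. C2 and C5 are plain methylene carbons, each joined to one of the substituted carbons. C2 is bonded to O3. C5 is bonded to S8. S8 also carries a doubly bound oxygen outside the ring. Each substituted carbon therefore stands right next to a methylene carbon, and each methylene carbon is tied to a heteroatom of the ring.

Now I write out the change: `CC(C)[C:6]1=[C:4](C)[CH2:5][S@:8](=O)[O:3][CH2:2]1>>CC(C)[C:6]([C:4](C)=[CH2:5])=[CH2:2].O=[S:8]=[O:3]`. Two bonds must break. C5-S8 breaks. C2-O3 breaks. C5-C4 rises to a double bond. C6-C2 rises to a double bond. C4-C6 drops to a single bond. O3-S8 rises to a double bond. Out come the diene `C=C(C)C(=C)C(C)C` and sulfur dioxide, `O=S=O`. I commit to that reading.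

Where is the fork? The bonds are the same on both paths. The difference lies in the shape of the saddle point, exo or endo. One path starts from `CC1=C(C(C)C)CO[S@@](=O)C1` and goes by the name exo. The other starts from `CC1=C(C(C)C)CO[S@](=O)C1` and goes by the name endo. These two drawings are mirror images, and either enantiomer can take either path.

What would the structures alone lead one to think? The forecaster pictured the sulfinyl oxygen over the forming diene on the endo path. It reasoned that this oxygen would gain a stabilizing contact with the carbons losing their sigma bonds. On the exo path the forecaster expected a sulfur lone pair facing the diene, and it thought that this contact would be repulsive. The forecaster judged that the methyl and isopropyl groups would act on both paths roughly equally. The forecaster expected that the endo path would lie lower, and it guessed a size for the gap.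

Now the energies: what follows is electronic energy at ωB97M-V/def2-TZVP on geometries from B3LYP-D3(BJ)/def2-SVP in the gas phase, with each barrier counted from the reactant at its lowest located minimum, wherever nothing else is named. As for the two barriers, the blind forecast that the endo path would have the lower barrier holds: the barrier in electronic energy above the reactant at its lowest located minimum at ωB97M-V/def2-TZVP//B3LYP-D3(BJ)/def2-SVP in the gas phase on the endo path, 22.6 kcal/mol, is lower than that on the exo path, 26.0 kcal/mol. The blind forecast of 2.0 kcal/mol for the gap by which the endo path would lie below the other, both barriers taken in electronic energy above the reactant at its lowest located minimum at ωB97M-V/def2-TZVP//B3LYP-D3(BJ)/def2-SVP in the gas phase, came out 1.4 kcal/mol too small, which counts as a hit.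

I set the two paths side by side: the barrier in electronic energy above the reactant at its lowest located minimum at ωB97M-V/def2-TZVP//B3LYP-D3(BJ)/def2-SVP in the gas phase of the exo path lies 3.4 kcal/mol above that of the endo path. The endo path is favoured over the exo path, of the paths computed.

Next I go to the saddle points, one at a time. At each transition state the reacting atoms form a ring of six atoms. I take the exo path. Its saddle point shows lengths of 2.29 Å for C5-S8 and 1.98 Å for C2-O3 at the exo transition state. Now the endo path. There the calculation finds lengths of 2.22 Å for C5-S8 and 2.01 Å for C2-O3 at the endo transition state.

Where on the path do these structures stand? The transition state is central in both paths. How far have the bonds come? The bond orders are of Wiberg's kind, in the IAO basis, at B3LYP-D3(BJ)/def2-SVP. Side by side, the two paths are about the same in the C2-O3 distance, the share of its change in bond order that C5-S8 has made and the share of its change in bond order that C2-O3 has made, all at the transition state.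

Then I look at the far end of each path, at the separated diene and sulfur dioxide. The reaction energy in electronic energy between the separate, relaxed molecules of the two sides at ωB97M-V/def2-TZVP//B3LYP-D3(BJ)/def2-SVP in the gas phase on the exo path, 11.9 kcal/mol, is higher than that on the endo path, 10.3 kcal/mol. The reactants are enantiomers and the products are the same, so this gap can only come from the conformers computed. I check a second pair of barriers: the barrier in electronic energy above the reactant at its lowest located minimum at B3LYP-D3(BJ)/def2-SVP in the gas phase on the endo path, 17.3 kcal/mol, is lower than that on the exo path, 20.6 kcal/mol.

I return to the breaking carbon-sulfur bond: C5-S8 at the endo transition state, 2.22 Å, is shorter than that bond at the exo transition state, 2.29 Å. Does the C5-S8 distance go along with the barrier here? In this pair the lower barrier in electronic energy above the reactant at its lowest located minimum at ωB97M-V/def2-TZVP//B3LYP-D3(BJ)/def2-SVP in the gas phase goes with the shorter C5-S8 distance at the transition state.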